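I read the drawing before anything else: `FC(F)(F)[C:6]#[CH:4].CO[B:7](OC)[Cl:1]>>CO[B:7](OC)/[CH:4]=[C:6](/C(F)(F)F)[Cl:1]`. The trifluoromethyl group stands on C6. C4 carries the terminal hydrogen. So the two ends of the alkyne differ. B7 carries two methoxy groups and Cl1. Boron therefore has three neighbours: two oxygens and the chlorine. On the right of the arrow, B7 is bonded to C4 and Cl1 is bonded to C6. C4-B7 forms. C6-Cl1 forms. B7-Cl1 breaks. C4-C6 is triple on the left and double on the right.

The step drawn here, read from left to right, is a haloboration of an alkyne, boron and the halogen adding to one side over four centres.

How high is the saddle point of this step? Which kind of energy do I quote it in? From which zero do I count it? I settle the convention now. Unless something else is named, barriers are counted from the separated molecules and given in electronic energy, in the gas phase, at ωB97M-V/def2-TZVP//B3LYP-D3(BJ)/def2-SVP.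

I start from the bare electronic energy, and the step has a barrier of 36.6 kcal/mol at ωB97M-V/def2-TZVP//B3LYP-D3(BJ)/def2-SVP in the gas phase, in electronic energy, above the separated molecules. Now I move through the kinds of energy, one at a time.

Zero-point energy is the vibrational energy that a molecule keeps even at absolute zero. Once it is included, the step has a barrier of 36.3 kcal/mol at ωB97M-V/def2-TZVP//B3LYP-D3(BJ)/def2-SVP in the gas phase, in electronic energy with zero-point energy, above the separated molecules. Going from electronic energy to electronic energy with zero-point energy at B3LYP-D3(BJ)/def2-SVP in the gas phase moves the barrier, counted from the separated molecules, by 0.3 kcal/mol: the two values count as about the same.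

Enthalpy is my next stop. Here the step has a barrier of 36.0 kcal/mol at ωB97M-V/def2-TZVP//B3LYP-D3(BJ)/def2-SVP in the gas phase, in enthalpy, above the separated molecules. Going from electronic energy to enthalpy at B3LYP-D3(BJ)/def2-SVP in the gas phase moves the barrier, counted from the separated molecules, by 0.6 kcal/mol: the two values count as about the same.

Then I turn to free energy. The harmonic treatment gives a barrier of 48.9 kcal/mol at ωB97M-V/def2-TZVP//B3LYP-D3(BJ)/def2-SVP in the gas phase, in free energy (harmonic, 1 atm), above the separated molecules. Going from electronic energy to free energy (harmonic, 1 atm) at B3LYP-D3(BJ)/def2-SVP in the gas phase raises the barrier, counted from the separated molecules, by 12.3 kcal/mol.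

What happens when I treat the low modes differently? The step then has a barrier of 49.4 kcal/mol at ωB97M-V/def2-TZVP//B3LYP-D3(BJ)/def2-SVP in the gas phase, in free energy (low modes after Grimme, 1 atm), above the separated molecules.

The standard state is the last thing I change. Back in the harmonic treatment, I get a barrier of 47.0 kcal/mol at ωB97M-V/def2-TZVP//B3LYP-D3(BJ)/def2-SVP in the gas phase, in free energy (harmonic, 1 M), above the separated molecules. With the low modes treated as before, I get a barrier of 47.5 kcal/mol at ωB97M-V/def2-TZVP//B3LYP-D3(BJ)/def2-SVP in the gas phase, in free energy (low modes after Grimme, 1 M), above the separated molecules.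

All of this counts from the separated molecules. The two partners can also form a complex, and that complex is a second zero. How far apart do the two zeros lie? Counted from the complex of the two partners the barrier in electronic energy at B3LYP-D3(BJ)/def2-SVP in the gas phase is 6.4 kcal/mol higher than counted from the separated molecules. One caution: in a basis of this size each partner borrows the other's basis functions once the two are close, which lowers the complex and the transition state by a few kcal/mol against the separated molecules (basis-set superposition).

The step then has a barrier of 40.7 kcal/mol at ωB97M-V/def2-TZVP//B3LYP-D3(BJ)/def2-SVP in the gas phase, in electronic energy, above the complex of the two partners. Zero-point energy gives a barrier of 39.8 kcal/mol at ωB97M-V/def2-TZVP//B3LYP-D3(BJ)/def2-SVP in the gas phase, in electronic energy with zero-point energy, above the complex of the two partners. Enthalpy gives a barrier of 39.0 kcal/mol at ωB97M-V/def2-TZVP//B3LYP-D3(BJ)/def2-SVP in the gas phase, in enthalpy, above the complex of the two partners. Free energy gives a barrier of 43.2 kcal/mol at ωB97M-V/def2-TZVP//B3LYP-D3(BJ)/def2-SVP in the gas phase, in free energy (harmonic, 1 M), above the complex of the two partners.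

Where does the step lead? It ends at the vinyl boron product, with chlorine on C6.

The step has a -16.2 kcal/mol reaction energy at ωB97M-V/def2-TZVP//B3LYP-D3(BJ)/def2-SVP in the gas phase, in electronic energy, between the minima at the two ends of the path.

It also has a -16.9 kcal/mol reaction energy at B3LYP-D3(BJ)/def2-SVP in the gas phase, in electronic energy, between the minima at the two ends of the path.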